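Let us start with what is drawn. The diene `[CH2:1]=[CH:6][C:8](=[CH2:4])C(F)(F)F` carries a trifluoromethyl group on C8, an inner carbon, while its ends C1 and C4 are plain methylene groups. The dienophile `C/[CH:5]=[CH:3]/C#N` has a cyano group on C3 and a methyl group on C5. C1-C3 forms and C4-C5 forms, and the product `C[C@H:5]1[CH2:4][C:8](C(F)(F)F)=[CH:6][CH2:1][C@@H:3]1C#N` is a cyclohexene. In it C1-C6, C4-C8 and C3-C5 drop to single bonds, C6-C8 rises to a double bond, and the trifluoromethyl group stands on that ring alkene. At the saddle point the reacting atoms make a ring of six, and the arrangement is exo.

What would one say with no computer at hand? The forecaster reasoned that the cyano group activates the dienophile. It thought that the trifluoromethyl group pulls electron density out of the diene and so would hinder the reaction. The methyl group on C5 was expected to deactivate the dienophile further. The forecaster concluded that the barrier should lie somewhat above that of the unsubstituted parent pair. For the reaction energy, the forecaster argued that trading two pi bonds for two sigma bonds should release a great deal of energy. It thought the trifluoromethyl group on the alkene would weaken the product slightly.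

Now we need a convention: barriers are counted from the separated molecules; unless something else is named they are given in electronic energy, in the gas phase, at ωB97M-V/def2-TZVP//B3LYP-D3(BJ)/def2-SVP. With that fixed, we write on the board a barrier in electronic energy above the separated molecules at ωB97M-V/def2-TZVP//B3LYP-D3(BJ)/def2-SVP in the gas phase that comes to 19.0 kcal/mol. The blind forecast of 24.0 kcal/mol for the barrier in electronic energy above the separated molecules at ωB97M-V/def2-TZVP//B3LYP-D3(BJ)/def2-SVP in the gas phase came out 5.0 kcal/mol too high. For the energy of the whole step we have a reaction energy in electronic energy between the separate, relaxed molecules of the two sides at ωB97M-V/def2-TZVP//B3LYP-D3(BJ)/def2-SVP in the gas phase that comes to -48.7 kcal/mol. On that side of the ledger, the blind forecast of -36.0 kcal/mol for the reaction energy in electronic energy between the separate, relaxed molecules of the two sides at ωB97M-V/def2-TZVP//B3LYP-D3(BJ)/def2-SVP in the gas phase came out 12.7 kcal/mol too high.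

The same saddle point carries other numbers, so we walk through the kinds of energy. To begin, going from electronic energy to electronic energy with zero-point energy at B3LYP-D3(BJ)/def2-SVP in the gas phase raises the barrier, counted from the separated molecules, by 1.8 kcal/mol. Next, going from electronic energy to enthalpy at B3LYP-D3(BJ)/def2-SVP in the gas phase moves the barrier, counted from the separated molecules, by 1.0 kcal/mol, which counts as about the same. The free energy of activation is the difference in free energy between the transition state and the chosen starting point, thermal and entropic terms included. Here going from electronic energy to free energy (harmonic, 1 atm) at B3LYP-D3(BJ)/def2-SVP in the gas phase raises the barrier, counted from the separated molecules, by 14.9 kcal/mol. With the low modes treated after Grimme and the standard state changed, the calculation yields a barrier in free energy (low modes after Grimme, 1 M) above the separated molecules at ωB97M-V/def2-TZVP//B3LYP-D3(BJ)/def2-SVP in the gas phase that comes to 32.8 kcal/mol.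

From where do we count? The two partners can form a complex on the way to the saddle point, and from that zero we find a barrier in electronic energy above the complex of the two partners at ωB97M-V/def2-TZVP//B3LYP-D3(BJ)/def2-SVP in the gas phase that comes to 23.8 kcal/mol.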